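In `CC(C)(C)[N+:5]([BH3-:8])=[C:1](C)C>>CC(C)(C)[N:5]([BH2:8])[CH:1](C)C`, N5 carries a tert-butyl group, C1 carries two methyl groups, and B8 carries three hydrogens, H8 among them. The reactant is the adduct of borane with the imine of acetone whose nitrogen bears that tert-butyl group: N5 is joined to C1 by a double bond and to B8 by a single bond, with a formal positive charge on N5 and a formal negative charge on B8. B8 and C1 are both bonded to N5, and no bond joins them to each other. In the reaction H8 passes from boron to carbon: the B8-H8 bond breaks and the H8-C1 bond forms in the same step. The C1-N5 bond drops to a single bond. In the product C1 bears the former H8, an isopropyl group stands on N5 beside the tert-butyl group, B8 has two hydrogens left, and the formal charges are gone. Of this reaction's class 57 reactions are computed by us and summarised on a card (the numbers of one class's reactions, counted together); each is, as drawn, a hydride shift from boron to carbon in the Lewis adduct of a borane and an imine; all of them start from the adduct of borane, dimethylborane, or another borane with a hydrogen on boron, and the N-methylimine of cyclobutanone, an imine of formaldehyde, an imine of acetone, or an N-methyl ketimine with two identical carbon groups on the imine carbon, and have their barrier counted from that adduct, not from the free reactants. Electronic energies throughout, at ωB97M-V/def2-TZVP//B3LYP-D3(BJ)/def2-SVP in the gas phase; barriers are measured from the minimum at the reactant end of the path. 25.1 kcal/mol is the card's median barrier, and 20.9 kcal/mol to 28.8 kcal/mol holds eight of ten of its barriers. The card's test on itself: each member is left out in turn and given the median of the others; the mean absolute error is 2.6 kcal/mol, and 49% of the estimates lie within two kcal/mol. Left out in its turn, this reaction is given 25.1 kcal/mol. Computed, this reaction's barrier comes to 20.4 kcal/mol. Among the card's barriers this one lies under the lower end of the span that holds eight of ten. At 4.7 kcal/mol too high, the estimate's miss is larger than the card's mean error of 2.6 kcal/mol. At the saddle point, eight of ten of the card's reactions show H8-C1 at 1.88 Å to 1.99 Å; estimate 1.93 Å, calculation 1.92 Å; eight of ten of the card's reactions show B8-H8 at 1.25 Å to 1.27 Å; estimate 1.26 Å, calculation 1.26 Å.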